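`C[C:5](=[CH2:1])[C:8](F)=[CH2:2].COC[CH:3]=[O:7]`

What has to be made and broken to join C1 to C3 and C2 to O7 in `C[C:5](=[CH2:1])[C:8](F)=[CH2:2].COC[CH:3]=[O:7]>>COC[C@H:3]1[CH2:1][C:5](C)=[C:8](F)[CH2:2][O:7]1`? The step drawn here, read from left to right, is a hetero-Diels-Alder reaction of a diene with a heterodienophile.

Which molecules stand on the left? The diene is `[CH2:1]=[C:5](C)[C:8](=[CH2:2])F`, a chain of four carbons, C1, C5, C8 and C2, with the double bonds C1-C5 and C8-C2 joined through the single bond C5-C8. C1 and C2 are methylene ends. C5 carries a methyl group and C8 a fluorine atom. The heterodienophile is `COC[CH:3]=[O:7]`, an aldehyde whose carbon-oxygen double bond is C3-O7; C3 carries one hydrogen and the methoxymethyl group.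

What stands on the right? The single product is `COC[C@H]1CC(C)=C(F)CO1`, a six-membered ring of five carbons and one oxygen.

Which bonds are new, and which are gone? C1-C3 forms and C2-O7 forms. C1-C5 drops to a single bond, C8-C2 drops to a single bond, C3-O7 drops to a single bond, and C5-C8 rises to a double bond. No pair of bonded atoms comes apart.

What are the reacting atoms in the ring? C1 is a ring methylene between C3 and C5, and C2 is a ring methylene between C8 and O7. C3 is a stereocentre, drawn as one configuration.

The energies are electronic, in the gas phase; by reaction energy is meant the difference between the separate, relaxed molecules of the two sides; the two levels differ in how the energy is computed, not in the structures: the geometries are those of B3LYP-D3(BJ)/def2-SVP. This step's reaction energy is -23.4 kcal/mol at B3LYP/def2-SVP and -29.2 kcal/mol at B3LYP-D3(BJ)/def2-SVP, a shift of -5.8 kcal/mol. Among the 648 steps counted for this class, shifts run from -8.3 kcal/mol to -5.1 kcal/mol in eight cases of ten, with a median of -6.7 kcal/mol; this step, one of those counted, lies inside that span. On a further step of the class, its reaction energy at B3LYP/def2-SVP less 6.7 kcal/mol stands for the one at B3LYP-D3(BJ)/def2-SVP, give or take 1.6 kcal/mol, as far as that span reaches from the median; the margin is on the shift between the two levels alone, not on how accurate either level is. On this step: -23.4 kcal/mol less 6.7 kcal/mol gives -30.1 kcal/mol; the calculation at B3LYP-D3(BJ)/def2-SVP has -29.2 kcal/mol, a gap of 0.9 kcal/mol, inside the margin.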